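Does the path of `[CH3:9][OH:8].COC(=O)C[C@H](C)[CH:4]=[O:6]>>[CH2:9]=[O:8].COC(=O)C[C@H](C)[CH2:4][OH:6]` stop anywhere on the way across?

The step drawn here, read from left to right, is an uncatalysed transfer of two hydrogens from an alcohol to a carbonyl group. Partner A is `[CH3:9][OH:8]`, which bears H8, H9, O8 and C9, and partner B is `COC(=O)C[C@H](C)[CH:4]=[O:6]`, which bears C4 and O6.

What must change? In partner A, C9 bears H9 and O8, and O8 bears H8. In partner B, C4 bears one hydrogen and a double bond to O6, and its other neighbour is a carbon with a methyl group; a methylene links that carbon to the ester group. Two bonds form, H9-C4 and H8-O6. Two break, H9-C9 and O8-H8. C9-O8 rises to a double bond, and C4-O6 drops to a single bond.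

Can all of this happen in a single passage, or does an intermediate lie between the two sides? The path has a single stage.

How long are the four bonds at the saddle point? The optimised structure has H9-C4 at 1.34 Å and H8-O6 at 1.17 Å and H9-C9 at 1.35 Å and O8-H8 at 1.22 Å at the transition state.

Bond orders are Wiberg bond orders in the IAO basis and charges are IAO charges, at B3LYP-D3(BJ)/def2-SVP. How far has each bond come on that scale? At the transition state, H9-C4, H8-O6, H9-C9 and O8-H8 are about equally far along, and the four forming and breaking bonds have made 52% of their change in bond order on average at the transition state. The calculation also assigns a synchronicity of 0.98 at the transition state. Where, then, does the saddle point lie between the two ends? The transition state is central.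

Which way does charge shift on the carbons as the hydrogens move? At C9 the calculation has -0.16 e on C9 at the reactant end of the path and 0.01 e on C9 at the transition state. At C4 the figures are 0.29 e on C4 at the reactant end of the path and 0.14 e on C4 at the transition state. And the two hydrogens in transit? The first of them shows 0.09 e on H9 at the reactant end of the path and 0.09 e on H9 at the transition state. The second shows 0.33 e on H8 at the reactant end of the path and 0.33 e on H8 at the transition state.

How high is the climb to this saddle point? Here the level is ωB97M-V/def2-TZVP//B3LYP-D3(BJ)/def2-SVP in the gas phase, energies are told in free energy (low modes after Grimme, 1 atm) and a barrier is measured from the separated molecules, save where something else is named. Across the step, the calculation arrives at a 41.2 kcal/mol barrier at ωB97M-V/def2-TZVP//B3LYP-D3(BJ)/def2-SVP in the gas phase, in free energy (low modes after Grimme, 1 atm), above the separated molecules.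

What does it cost, in electronic energy, to bend each partner into shape? The electronic distortion energy of partner A at B3LYP-D3(BJ)/def2-SVP in the gas phase, 51.6 kcal/mol, is larger than that of partner B, 16.2 kcal/mol. Set against those costs is an electronic interaction energy of -46.4 kcal/mol between the two distorted partners at the transition state at B3LYP-D3(BJ)/def2-SVP in the gas phase.

Where does the step end? Past the saddle point comes a 5.8 kcal/mol reaction energy at ωB97M-V/def2-TZVP//B3LYP-D3(BJ)/def2-SVP in the gas phase, in free energy (low modes after Grimme, 1 atm), between the separate, relaxed molecules of the two sides.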